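A: The forecaster saw the structures, the bonds that change, the level, the medium and the questions asked. It saw no number of the calculation, so it had no energy, no length and no bond order to lean on.

B: Then show me what it had in front of it.

A: Here is the step as drawn: `C[S@:6](=O)[O:4][CH2:5][C:3](c1c(F)c(F)c(F)c(F)c1F)=[CH2:1]>>C[S@@:6](=O)([CH2:1][C:3](c1c(F)c(F)c(F)c(F)c1F)=[CH2:5])=[O:4]`.

B: Walk me through the atoms.

A: Sulfur S6 carries a methyl group, a doubly bound oxygen and O4, and O4 is joined to the methylene carbon C5. C5 sits on C3, which bears the pentafluorophenyl group and a double bond to the terminal carbon C1. On the right, S6 is bonded to C1 and to two oxygens.

B: So which bonds have to change?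

A: C1-S6 forms and C5-O4 breaks. C1-C3 drops to a single bond, while C3-C5 and O4-S6 each rise to a double bond. The reacting atoms S6, O4, C5, C3 and C1 form a ring of five atoms at the transition state.

A: As drawn, from left to right, this step is a [2,3] rearrangement of an allyl sulfinate to an allyl sulfone.

B: What did the forecaster make of the ring on C3?

A: The forecaster thought the allyl fragment would carry some cationic character as the oxygen departs, and mistakenly placed it at C3, though an allyl cation bears its charge on the end carbons, here C1 and C5. It reasoned that the pentafluorophenyl group would therefore mildly raise the barrier. It also reasoned that the group would stabilize carbanion-like character at C1, which would partly compensate.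

B: And the look of the transition state?

A: The forecaster reasoned that the sulfur-carbon bond and the second sulfur-oxygen bond would be worth far more than the bonds lost. It concluded that the step should be strongly exergonic. The forecaster argued that such a step should have a transition state displaced toward the reactant. The forecaster expected C5-O4 only moderately stretched, and it expected C1-S6 still long. It concluded that the transition state would be early.

B: Good. Now the calculation, and the climb comes first. How high is it?

A: Barriers are counted from the minimum at the reactant end of the path; unless something else is named they are given in free energy (harmonic, 1 atm), in the gas phase, at ωB97M-V/def2-TZVP//B3LYP-D3(BJ)/def2-SVP. The calculation gives a barrier of 38.0 kcal/mol in free energy (harmonic, 1 atm) above the minimum at the reactant end of the path at ωB97M-V/def2-TZVP//B3LYP-D3(BJ)/def2-SVP in the gas phase. The blind forecast of 27.0 kcal/mol for the barrier in free energy (harmonic, 1 atm) above the minimum at the reactant end of the path at ωB97M-V/def2-TZVP//B3LYP-D3(BJ)/def2-SVP in the gas phase lies 11.0 kcal/mol under the calculated value.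

B: Next the breaking bond. How long does it get?

A: The optimised structures have C5-O4 at 1.43 Å at the reactant end of the path and C5-O4 at 2.03 Å at the transition state. The forecast of 2.05 Å for C5-O4 is 0.02 Å longer than the calculated value and counts as a hit.

B: And the bond to sulfur?

A: Here the computed path has C1-S6 at 1.84 Å at the product end of the path and C1-S6 at 2.47 Å at the transition state. The forecast of 2.45 Å for C1-S6 is 0.02 Å shorter than the calculated value and counts as a hit.

B: That leaves the look of the transition state. Start with the bonds around the ring.

A: Bond orders are Wiberg bond orders in the IAO basis and charges are IAO charges, at B3LYP-D3(BJ)/def2-SVP. The three bonds of the allyl and sulfonyl parts appear as C3-C5 with a bond order of 1.38 at the transition state, C1-C3 with a bond order of 1.42 and O4-S6 with a bond order of 1.00.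

B: What do the two oxygen and sulfur centres carry?

A: The calculation places a charge of -0.57 e on O4 at the reactant end of the path and a charge of -0.75 e on O4 at the transition state. Sulfur has a charge of 1.23 e on S6 at the reactant end of the path and a charge of 1.47 e on S6 at the transition state.

B: And the two bonds that form and break?

A: They stand as C1-S6 with a bond order of 0.26 and C5-O4 with a bond order of 0.38. Along the path the bonds change in one stage. Along the path C5-O4 changes before C1-S6.

B: How far has each one come?

A: C1-S6 stands at 36% of its change in bond order at the transition state, and C5-O4 stands at 60% of its change in bond order. The two forming and breaking bonds have made 48% of their change in bond order on average. The blind forecast that the transition state would be early does not hold: the transition state is central.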